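Two reactions stand side by side: `C[C@@]1(C(F)(F)F)C[C@H:1]2[C:2](=O)[O:6][C@@H:8]1[CH:3]=[CH:7]2>>O=[C:2]=[O:6].C[C@@]1(C(F)(F)F)C[CH:1]=[CH:7][CH:3]=[CH:8]1` is the trifluoromethyl member and `CC1(C)C[C@H:1]2[C:2](=O)[O:6][C@@H:8]1[CH:3]=[CH:7]2>>O=[C:2]=[O:6].CC1(C)C[CH:1]=[CH:7][CH:3]=[CH:8]1` is the methyl member.

The two reactions shown share their class: either one, taken from left to right as drawn, is a retro-Diels-Alder loss of carbon dioxide from the bicyclic adduct of a 2-pyrone and an alkene.

Both members share the same core and the same bond changes. The left-hand side of each holds one bridged bicycle, with three bridges: a ring ester unit, a carbon-carbon double bond and a saturated two-carbon link. The right-hand side of each holds two molecules: carbon dioxide and a six-membered carbon ring with two double bonds. On the left-hand side, C1 and C8 are the bridgeheads. C1-C2 and C8-O6 break, and neither bond is present on the right-hand side. C2 and O6 end up in carbon dioxide, where O6-C2 rises to a double bond. In the ring, C1-C7 rises to a double bond, C3-C8 rises to a double bond, and C7-C3 drops to a single bond.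

The one changed group stands on an unlabelled ring carbon: a trifluoromethyl group in the trifluoromethyl member, a methyl group in the methyl member, each beside a methyl group that both members carry. On both sides, that ring carbon is bonded directly to C8, so the group sits next to an atom whose bonds change. The ring carbon's other ring neighbour is a methylene carbon bonded to C1, which places C1 further off.

Reaction energies are ranked with their signs, the more negative being the lower, and not ranked at 1.0 kcal/mol or less apart; the structures of reactants and products were optimised once, at B3LYP-D3(BJ)/def2-SVP, and their harmonic frequencies come from that level too; the four reaction energies are computed at B3LYP-D3(BJ)/def2-SVP for the gas phase; either member's reaction energy is a difference between the separate, relaxed molecules of the two sides: right-hand side less left-hand side; a molecule's zero-point-corrected energy takes in, beside the electronic energy, the energy that its harmonic vibrations keep at absolute zero.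

Taken in electronic energy, the reaction energy is -5.4 kcal/mol in the trifluoromethyl member's case and -3.0 kcal/mol in the methyl member's, so that the trifluoromethyl member lies 2.4 kcal/mol lower.

In the zero-point-corrected energy, -9.0 kcal/mol is computed as the reaction energy of the trifluoromethyl member, -6.8 kcal/mol as that of the methyl member; the two differ by 2.2 kcal/mol, with the trifluoromethyl member the lower.

The difference, the methyl member's reaction energy less the trifluoromethyl member's, is itself a reaction energy: that of a formal exchange, the methyl member's reaction run forwards and the trifluoromethyl member's run backwards.

The step from electronic energy to the zero-point-corrected energy changes the reaction energy of the trifluoromethyl member by -3.6 kcal/mol and that of the methyl member by -3.8 kcal/mol; the difference reads +2.4 kcal/mol in electronic energy and +2.2 kcal/mol in the zero-point-corrected energy and so changes by 0.2 kcal/mol.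

For this class the count runs over 107 pairs, which draw on 109 reactions: the median shift of a reaction energy is 3.7 kcal/mol in size, the median change of a difference 0.1 kcal/mol; eight in ten differences change by 0.2 kcal/mol or less; ranking is possible in electronic energy for 50 pairs: in the zero-point-corrected energy the ranking comes out the same in 48, opposite in none, too close to call in 2; the pairs counted for the class include this pair.

If a further pair from the class is to be judged, take the difference in the zero-point-corrected energy to be its value in electronic energy: within 0.2 kcal/mol of that value eight times out of ten; of the 50 ranked pairs the ranking survives in 48; single reaction energies are shifted at least twice as much, 3.7 kcal/mol against 0.1 kcal/mol in the median; what is measured is the change of the kind of energy, not the error of the harmonic treatment.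

For this pair the rule is off by 0.2 kcal/mol, a miss within the 0.2 kcal/mol that covers eight pairs in ten; the ranking is the same both times: the trifluoromethyl member lies lower in electronic energy and in the zero-point-corrected energy.

How often such an estimate holds was counted on some computed cases of the class; for further cases it may hold less often.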